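The forecaster saw only the drawn structures, the list of bonds that change, the level of theory and the medium; no energy, length or bond order from the calculation was available to it. The structures themselves say this much. In `[C-:2]#[O+:6].C[NH:7][C:8]#N>>C[NH:7][C:2](=[O:6])[C:8]#N` a diatomic molecule is taken up between the amine nitrogen and the cyano carbon of a methyl-substituted cyanamide. To fix the names, partner A is `[C-:2]#[O+:6]`, which bears C2 and O6, and partner B is `C[NH:7][C:8]#N`, which bears N7 and C8. C2-C8 forms and N7-C2 forms, while N7-C8 breaks, so C2 ends up bonded to both atoms that were joined to each other at the start. The three atoms C2, N7 and C8 make up a three-membered ring at the transition state, and O6 stands outside that ring.

From these structures the forecaster reasoned that the lone pair on the nitrogen would attack the carbon end of partner A. It thought that the cyano group could migrate because its carbon could carry some negative charge while in flight. Against this, the forecaster judged partner A to be a poor electrophile on its own. It reasoned that the bond to be broken would be hard to break because conjugation should give it some double-bond character. The forecaster argued that bending the linear partners into a tight triangle would cost further energy, and that no metal or acid would be there to help. From all this it expected a high barrier. For the geometry, the forecaster pictured the migrating cyano carbon roughly midway between its old and its new neighbour. The old bond to nitrogen should then be stretched but still present, and the new bond to carbon should still be long. The forecaster concluded that the transition state would lie centrally along the path.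

The geometry comes first. At the start of the path the optimised structure has N7-C8 at 1.34 Å at the reactant end of the path. At the saddle point the same bond appears as N7-C8 at 1.59 Å at the transition state. The forecast of 1.85 Å for N7-C8 was 0.26 Å too long. The new carbon-carbon contact is found as C2-C8 at 1.44 Å, and the path ends with C2-C8 at 1.49 Å at the product end of the path. On this distance, the blind forecast of 1.95 Å for C2-C8 at the transition state was 0.51 Å too long. The third side of the ring is N7-C2 at 1.84 Å, against N7-C2 at 1.36 Å at the product end of the path.

How far each bond has come is the next question, and for it charges are IAO charges and bond orders are Wiberg bond orders in the IAO basis, at B3LYP-D3(BJ)/def2-SVP. In these terms C2-C8 stands at 107% of its change in bond order at the transition state. For the two bonds at nitrogen, N7-C2 stands at 40% of its change in bond order, and N7-C8 stands at 45% of its change in bond order. Over the whole set, on average the three forming and breaking bonds stand at 64% of their change in bond order. Regarding the place of the saddle point on the path, the blind forecast that the transition state would be central does not hold: this is a late transition state.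

What remains is the energy, and here the level is M06-2X/def2-TZVP//B3LYP-D3(BJ)/def2-SVP in the gas phase and the energies are given in electronic energy, unless something else is named; a barrier is counted from the complex of the two partners. Splitting the saddle point into its two fragments, the calculation finds 1.0 kcal/mol of electronic energy to distort partner A into its transition-state shape at B3LYP-D3(BJ)/def2-SVP in the gas phase. The other fragment needs 42.6 kcal/mol of electronic energy to distort partner B into its transition-state shape at B3LYP-D3(BJ)/def2-SVP in the gas phase. Between them stands an electronic interaction energy of 14.7 kcal/mol between the two distorted partners at the transition state at B3LYP-D3(BJ)/def2-SVP in the gas phase. The product side of the path is reached with a reaction energy in electronic energy between the minima at the two ends of the path at M06-2X/def2-TZVP//B3LYP-D3(BJ)/def2-SVP in the gas phase that comes to -14.6 kcal/mol. The climb to the saddle point comes out as a barrier of 69.9 kcal/mol in electronic energy above the complex of the two partners at M06-2X/def2-TZVP//B3LYP-D3(BJ)/def2-SVP in the gas phase. The blind forecast of 45.0 kcal/mol for the barrier in electronic energy above the complex of the two partners at M06-2X/def2-TZVP//B3LYP-D3(BJ)/def2-SVP in the gas phase was 24.9 kcal/mol too low.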